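Which bonds have to be made and broken in `N#Cc1ccc([C:4]2=[C:10](Cl)[C:7](=[O:8])[C:3](=[O:6])[O:5]2)cc1>>N#Cc1ccc([C:4]([C:10](Cl)=[C:7]=[O:8])=[O:5])cc1.[C-:3]#[O+:6]`?

As drawn, from left to right, this step is a loss of carbon monoxide from a furan-2,3-dione to an alpha-oxoketene.

What is each molecule on the two sides? The reactant `N#Cc1ccc([C:4]2=[C:10](Cl)[C:7](=[O:8])[C:3](=[O:6])[O:5]2)cc1` is a five-membered ring of four carbons and one oxygen, and two carbonyl groups stand next to each other in that ring. On the product side, `N#Cc1ccc([C:4](=[O:5])[C:10](Cl)=[C:7]=[O:8])cc1` is an open chain, with a ketone carbonyl at C4 and the ketene unit running from C10 through C7 to O8. Beside it stands `[C-:3]#[O+:6]`, carbon monoxide, which consists of C3 and O6.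

Which bonds are gone on the product side? O5-C3 breaks, and this opens the ring at its oxygen. C3-C7 breaks as well. Both bonds end at C3, the carbonyl carbon that bears O6, and the loss of both sets that carbon and its oxygen free as a separate molecule.

What is new on the product side? Each pair of atoms bonded in the products is already bonded in the reactant, and the new bonds are new multiple bonds. O5-C4 rises to a double bond, and O5 becomes the ketone oxygen. C7-C10 rises to a double bond, while C10-C4 drops to a single bond. C3-O6, a double bond in the reactant, is drawn as a triple bond in the product, with a formal negative charge on C3 and a formal positive charge on O6.

What sits at the reacting atoms? C4 bears a phenyl ring with a cyano group at its para position, and C10 bears a chlorine atom.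

In this class one molecule becomes two; each reaction energy is the difference between the separate, relaxed molecules of the two sides: what the product side has, less what the reactant side has; the level is B3LYP-D3(BJ)/def2-SVP in the gas phase, for geometries and harmonic frequencies too.

This step has an electronic reaction energy of 28.2 kcal/mol; with zero-point energy it stands at 24.0 kcal/mol: a correction of -4.2 kcal/mol.

Zero-point energy is what vibrations hold even at absolute zero; where one molecule splits, some of its vibrations turn into translation and rotation of the two parts, which takes from the product side's zero-point energy.

Over 8,144 computed steps of every class in which one molecule becomes two (up to 24 non-hydrogen atoms), the median of the corrections is -3.8 kcal/mol and four in five fall between -5.0 kcal/mol and -2.4 kcal/mol; for any such step of a class not counted here: take 3.8 kcal/mol off its electronic reaction energy; margin 1.4 kcal/mol.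

-4.3 kcal/mol is the median correction of 350 counted steps of this one class; four in five of them lie from -4.5 kcal/mol to -3.9 kcal/mol; this step's own correction lies inside that range.

The reaction energy with zero-point energy of a further step of this class is estimated by its electronic reaction energy less 4.3 kcal/mol, the margin being 0.4 kcal/mol, as far as that range reaches from the median; it is the correction's spread that the margin measures: how accurate the reaction energy is at this level is another matter.

This step by the coarser rule: 24.4 kcal/mol, against 24.0 kcal/mol from the calculation, a gap of 0.4 kcal/mol, inside that rule's margin of 1.4 kcal/mol.

With the class's median instead, 28.2 kcal/mol less 4.3 kcal/mol makes 23.9 kcal/mol, 0.1 kcal/mol away from the computed 24.0 kcal/mol, inside the class's margin of 0.4 kcal/mol; here the class's rule comes nearer. For steps of this kind the more reliable ωB97M-V/def2-TZVP puts the electronic reaction energy about 8 kcal/mol lower than B3LYP-D3(BJ)/def2-SVP does, which would make it about +20 kcal/mol for this step.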